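What does this step do to its atoms, and what barrier does it have?

Let us take it from the drawing, with the reactant on the left and the product on the right: `C[C@@:9](N)(C[N:2]=[C:8](N)N)[OH:4]>>C[C@@:9]1(N)C[N:2]1[C:8](N)(N)[OH:4]`. In this step a carbon-nitrogen bond forms, a carbon-oxygen bond forms, a carbon-oxygen bond breaks and a carbon-nitrogen double bond becomes a single bond; the steps of its class, steps that start from one molecule, taken from a public data set and computed anew, all share this pattern of bonds between the same elements. The sorting looks at the changing bonds and at which of them share an atom, at nothing beyond in the molecule; the members hold up to 9 non-hydrogen atoms.

Start with the groups at the reacting atoms. C9 carries four groups: a methyl group, an amino group, the hydroxyl group with O4, and a methylene group. That methylene group joins C9 to N2, and N2 is doubly bonded to C8. C8 carries two amino groups besides N2. The reactant is an open chain with no ring in it and no formal charge drawn, and the product holds the same atoms.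

Now the changes. C9-O4 breaks and C8-O4 forms. C9-N2 forms, and C8-N2 drops to a single bond. At the saddle point the reacting atoms C9, N2, C8 and O4 form a ring of four atoms.

New in the product is a ring of three atoms: C9, N2 and the methylene carbon. Outside that ring, C9 bears its methyl and amino groups, and N2 bears C8. C8 now bears a hydroxyl group through O4, two amino groups and N2, all by single bonds.

In this class one molecule passes through the saddle point; level, geometries and harmonic frequencies: B3LYP-D3(BJ)/def2-SVP, gas phase; both barriers count from the minimum at the reactant end of the path. At absolute zero the vibrations still hold energy, the zero-point energy; its change up to the saddle point corrects the electronic barrier. With zero-point energy the barrier of this step reads 60.8 kcal/mol, in electronic energy 63.4 kcal/mol: they differ by the correction, -2.6 kcal/mol. The class is counted over 64 steps: their median correction is -2.2 kcal/mol, and four in five of them fall between -3.2 kcal/mol and -1.3 kcal/mol; the step told here lies inside that range. For a further step of the class: its electronic barrier less 2.2 kcal/mol, margin 1.0 kcal/mol: enough in at least four of five counted steps. Tried on this step: 63.4 kcal/mol with 2.2 kcal/mol taken off comes to 61.2 kcal/mol; the calculation gives 60.8 kcal/mol: 0.4 kcal/mol off, inside the margin.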